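The question is how high the barrier of `O=[C:9]1[CH:8]=[C:6](C(F)F)[C@@H:2]1Cl>>O=[C:9]=[CH:8]/[C:6](C(F)F)=[CH:2]\Cl` stands, and how that height depends on the starting point, the level and the medium.

The reactant has a four-membered ring. C2 carries the chlorine and a hydrogen, and it is bonded to the carbonyl carbon C9 and to C6. C6 carries the difluoromethyl group and is doubly bonded to C8, which bears a hydrogen and is bonded to C9.

The step drawn here, read from left to right, is an electrocyclic ring opening of a cyclobutenone to a vinylketene.

As drawn, C9-C2 breaks, C9-C8 rises to a double bond, C6-C2 rises to a double bond and C8-C6 drops to a single bond.

The forecaster reasoned that C2 rotates during the opening and that a chlorine with lone pairs would prefer to swing outward. It reasoned that the chlorine in the product stands on the same side of the new double bond as C8, which would mean an inward rotation. That path should therefore carry a penalty on top of the barrier of the unsubstituted ring. The forecaster argued that the ketene arrangement would cost more than the opening of the ring releases. The step should therefore be uphill, with the inward chlorine adding a further penalty.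

What follows is electronic energy at ωB97M-V/def2-TZVP on geometries from B3LYP-D3(BJ)/def2-SVP in the gas phase wherever nothing else is named, with each barrier counted from the reactant at its lowest located minimum.

On that count the step has a barrier in electronic energy above the reactant at its lowest located minimum at ωB97M-V/def2-TZVP//B3LYP-D3(BJ)/def2-SVP in the gas phase that comes to 35.2 kcal/mol. For the height of this saddle point, the blind forecast of 33.0 kcal/mol for the barrier in electronic energy above the reactant at its lowest located minimum at ωB97M-V/def2-TZVP//B3LYP-D3(BJ)/def2-SVP in the gas phase was 2.2 kcal/mol too low.

The step starts from a single molecule, and the zero of the count is one of its minima. A second starting point is the minimum at the reactant end of the path, which gives a barrier in electronic energy above the minimum at the reactant end of the path at ωB97M-V/def2-TZVP//B3LYP-D3(BJ)/def2-SVP in the gas phase that comes to 35.2 kcal/mol.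

The level of theory is the next thing to vary. With the saddle point and the minima on both sides kept as optimised at B3LYP-D3(BJ)/def2-SVP, the barrier in electronic energy above the reactant at its lowest located minimum in the gas phase comes to 32.3 kcal/mol at B3LYP-D3(BJ)/def2-SVP, 31.0 kcal/mol at B3LYP-D3(BJ)/def2-TZVP, 35.1 kcal/mol at M06-2X/6-311+G(d,p), 35.8 kcal/mol at M06-2X/6-31G(d) and 35.2 kcal/mol at ωB97M-V/def2-TZVP. Measured against the level of the geometries, going from B3LYP-D3(BJ)/def2-SVP to B3LYP-D3(BJ)/def2-TZVP//B3LYP-D3(BJ)/def2-SVP, in electronic energy in the gas phase, lowers the barrier, counted from the reactant at its lowest located minimum, by 1.3 kcal/mol. A second comparison of that kind says that going from B3LYP-D3(BJ)/def2-SVP to M06-2X/6-311+G(d,p)//B3LYP-D3(BJ)/def2-SVP, in electronic energy in the gas phase, raises the barrier, counted from the reactant at its lowest located minimum, by 2.8 kcal/mol. A third says that going from B3LYP-D3(BJ)/def2-SVP to M06-2X/6-31G(d)//B3LYP-D3(BJ)/def2-SVP, in electronic energy in the gas phase, raises the barrier, counted from the reactant at its lowest located minimum, by 3.5 kcal/mol.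

Two solvents, each in two continuum models, complete the comparison. For the first solvent, going from the gas phase to a conductor-like polarizable continuum model of acetonitrile at B3LYP-D3(BJ)/def2-SVP, in electronic energy, raises the barrier, counted from the reactant at its lowest located minimum, by 1.3 kcal/mol, and going from the gas phase to the SMD (solvation model based on density) continuum model of acetonitrile at B3LYP-D3(BJ)/def2-SVP, in electronic energy, raises the barrier, counted from the reactant at its lowest located minimum, by 1.8 kcal/mol. For the second solvent, going from the gas phase to a conductor-like polarizable continuum model of toluene at B3LYP-D3(BJ)/def2-SVP, in electronic energy, moves the barrier, counted from the reactant at its lowest located minimum, by 0.7 kcal/mol, which counts as about the same, and going from the gas phase to the SMD (solvation model based on density) continuum model of toluene at B3LYP-D3(BJ)/def2-SVP, in electronic energy, raises the barrier, counted from the reactant at its lowest located minimum, by 1.4 kcal/mol.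

The step leads on to the open chain. The path has a -6.0 kcal/mol reaction energy in electronic energy between the minima at the two ends of the path at ωB97M-V/def2-TZVP//B3LYP-D3(BJ)/def2-SVP in the gas phase. The reaction has a -6.0 kcal/mol reaction energy in electronic energy between the separate, relaxed molecules of the two sides at ωB97M-V/def2-TZVP//B3LYP-D3(BJ)/def2-SVP in the gas phase. The step also has a -8.9 kcal/mol reaction energy in electronic energy between the minima at the two ends of the path at B3LYP-D3(BJ)/def2-SVP in the gas phase. The blind forecast of 8.0 kcal/mol for the reaction energy in electronic energy between the separate, relaxed molecules of the two sides at ωB97M-V/def2-TZVP//B3LYP-D3(BJ)/def2-SVP in the gas phase was 14.0 kcal/mol too high.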